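`CC[C+]([CH:9]=[CH2:5])[C:4](Cl)=[CH2:8]`

Three bonds between labelled atoms have to change in this step, C5-C8, C5-C9 and C4-C8, and the reaction as drawn is `CC[C+]([CH:9]=[CH2:5])[C:4](Cl)=[CH2:8]>>CCC1=[C:4](Cl)[CH2:8][CH2:5][CH+:9]1`. As drawn, from left to right, this step is a 4 pi electrocyclic ring closure of a pentadienyl cation.

The reactant, `CC[C+]([CH:9]=[CH2:5])[C:4](Cl)=[CH2:8]`, is an open-chain cation whose reacting framework is a row of five carbons: C8, C4, an unlabelled central carbon, C9 and C5. The formal positive charge stands on the central carbon, which carries no hydrogen. A carbon-carbon double bond lies on each side of that centre, one between C4 and C8 and the other between C9 and C5. C5 and C8 are the two methylene ends of the row, and in the reactant no bond joins them.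

The product, `CCC1=[C:4](Cl)[CH2:8][CH2:5][CH+:9]1`, is a cation built on a five-membered carbon ring. Its ring atoms are C4, C8, C5, C9 and the former central carbon. Reactant and product hold the same atoms and the same single positive charge, and the step is a rearrangement within one molecule.

The account of the bonds is short. C5-C8 forms, and it is the one new bond of the step. Nothing breaks outright: C5-C9 drops to a single bond, and C4-C8 drops to a single bond. The drawn product has its remaining double bond between C4 and the ring carbon that bears the ethyl group, and its formal positive charge on C9, which keeps its one hydrogen.

The groups at the reacting atoms are few. C5 and C8, the two atoms of the new bond, bear hydrogens alone: two each in the reactant, and two each as ring methylene groups in the product. The chlorine atom sits on C4, directly next to C8, and it stays there through the step, on a carbon that becomes a ring atom of the double bond. The ethyl group sits on the central carbon, which is bonded to both C4 and C9, and it stays outside the ring. C9, next to C5, bears only its hydrogen.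

At B3LYP-D3(BJ)/def2-SVP in the gas phase: electronic energies, counted from the minimum at the reactant end of the path; a bond's progress is the share made of its change in Wiberg bond order between the path's two ends. This step's barrier is 5.4 kcal/mol and its reaction energy -29.9 kcal/mol. The saddle point has C5-C8 at 2.34 Å (bond order 0.33). There the forming bond has come 27% of its way; in its class, 180 steps computed alike, the median is 29% and eight of ten lie between 21% and 43%: this step lies inside that span. Of these steps the half with a reaction energy of -21.1 kcal/mol or under has its saddle points at a median of 25%, the other half at 38%: in this class the bonds have come less far at the saddle points of the more downhill steps; this step is of the more downhill half. Its class beside two others computed alike, in the order of their median reaction energies; each gives that median and the median of how far the bonds have come at the saddle points: a 1,3-dipolar cycloaddition of a nitrile imine to a carbonyl group, 54 steps: -42.9 kcal/mol, 26%; this step's class, 180 steps: -21.1 kcal/mol, 29%; a 1,3-dipolar cycloaddition of a diazo compound to a carbonyl group, 58 steps: -9.7 kcal/mol, 43%. In this step's class the bonds have come within 14 points of the class's median in eight of ten or more of the steps: so much to allow for on a next step of the class; less far the more downhill that next step is.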